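What is the barrier of the step `FC(F)[C:4]1=[CH:9][CH2:6]S[CH2:1]1>>FC(F)[c:4]1[cH:9][cH:6]s[cH:1]1.[H][H]`, and which numbers can carry that name? The ring sulfur joins C1 and C6, and each of these carbons carries a hydrogen that leaves: H1 on C1 and H6 on C6. C1 stands next to C4, which carries the difluoromethyl group, and C6 stands next to C9. C4 and C9 share the one double bond of the starting ring. C1-H1 and H6-C6 break, and H6-H1 forms. C6-C9 gains double-bond character, as does C4-C1, while C9-C4 drops to a single bond.

The step drawn here, read from left to right, is a loss of dihydrogen from a five-membered ring (a 1,4-elimination across the ring).

The forecaster pictured both carbon-hydrogen bonds stretching in one motion with the hydrogens approaching each other. It reasoned that the step should stay costly because both bonds would largely break before the hydrogen-hydrogen bond was complete. It thought the ring poorly set up to bring the hydrogens together. The forecaster expected the arriving aromatic ring to help, but it reasoned that the transition state would feel that help only partly. For the overall balance, the forecaster reasoned that the gain of that ring would be largely paid back by trading two carbon-hydrogen bonds for one hydrogen-hydrogen bond. It concluded that the products would lie above the reactant.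

Unless the sentence names something else, read every energy as electronic energy at ωB97M-V/def2-TZVP on geometries from B3LYP-D3(BJ)/def2-SVP in the gas phase and every barrier as measured from the reactant at its lowest located minimum. In the calculation the climb comes to a barrier of 64.2 kcal/mol in electronic energy above the reactant at its lowest located minimum at ωB97M-V/def2-TZVP//B3LYP-D3(BJ)/def2-SVP in the gas phase. The blind forecast of 44.0 kcal/mol for the barrier in electronic energy above the reactant at its lowest located minimum at ωB97M-V/def2-TZVP//B3LYP-D3(BJ)/def2-SVP in the gas phase came out 20.2 kcal/mol too low.

Now the kind of energy. Next on the ladder comes a barrier of 59.5 kcal/mol in electronic energy with zero-point energy above the reactant at its lowest located minimum at ωB97M-V/def2-TZVP//B3LYP-D3(BJ)/def2-SVP in the gas phase. The step to enthalpy brings a barrier of 59.0 kcal/mol in enthalpy above the reactant at its lowest located minimum at ωB97M-V/def2-TZVP//B3LYP-D3(BJ)/def2-SVP in the gas phase. The free energy of activation is the free energy of the saddle point minus that of the reactant, with enthalpy and entropy both included. Here the figure is a barrier of 60.1 kcal/mol in free energy (harmonic, 1 atm) above the reactant at its lowest located minimum at ωB97M-V/def2-TZVP//B3LYP-D3(BJ)/def2-SVP in the gas phase. A different treatment of the vibrations gives a barrier of 60.0 kcal/mol in free energy (low modes after Grimme, 1 atm) above the reactant at its lowest located minimum at ωB97M-V/def2-TZVP//B3LYP-D3(BJ)/def2-SVP in the gas phase. With the standard state changed, the harmonic treatment gives a barrier of 60.1 kcal/mol in free energy (harmonic, 1 M) above the reactant at its lowest located minimum at ωB97M-V/def2-TZVP//B3LYP-D3(BJ)/def2-SVP in the gas phase. The same change in the other treatment gives a barrier of 60.0 kcal/mol in free energy (low modes after Grimme, 1 M) above the reactant at its lowest located minimum at ωB97M-V/def2-TZVP//B3LYP-D3(BJ)/def2-SVP in the gas phase.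

The level of theory comes next. Keeping the structures of the saddle point and of the minima on both sides as B3LYP-D3(BJ)/def2-SVP gave them, the barrier in electronic energy above the reactant at its lowest located minimum in the gas phase is 61.4 kcal/mol at B3LYP-D3(BJ)/def2-SVP, 66.7 kcal/mol at M06-2X/6-311+G(d,p), 60.6 kcal/mol at PBE0-D3(BJ)/def2-TZVP, 66.5 kcal/mol at ωB97X-D/def2-SVP and 64.2 kcal/mol at ωB97M-V/def2-TZVP. Set beside the geometry's own level, from B3LYP-D3(BJ)/def2-SVP to M06-2X/6-311+G(d,p)//B3LYP-D3(BJ)/def2-SVP the barrier, counted from the reactant at its lowest located minimum, rises by 5.3 kcal/mol; both barriers are in electronic energy in the gas phase. In the same comparison, from B3LYP-D3(BJ)/def2-SVP to ωB97X-D/def2-SVP//B3LYP-D3(BJ)/def2-SVP the barrier, counted from the reactant at its lowest located minimum, rises by 5.1 kcal/mol; both barriers are in electronic energy in the gas phase. Likewise, from B3LYP-D3(BJ)/def2-SVP to PBE0-D3(BJ)/def2-TZVP//B3LYP-D3(BJ)/def2-SVP the barrier, counted from the reactant at its lowest located minimum, moves by 0.8 kcal/mol: the two values count as about the same; both barriers are in electronic energy in the gas phase.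

The step ends on a reaction energy of 15.9 kcal/mol in electronic energy between the minima at the two ends of the path at ωB97M-V/def2-TZVP//B3LYP-D3(BJ)/def2-SVP in the gas phase. Beside it stands a reaction energy of 14.5 kcal/mol in electronic energy between the minima at the two ends of the path at B3LYP-D3(BJ)/def2-SVP in the gas phase. The calculation also has a reaction energy of 16.6 kcal/mol in electronic energy between the separate, relaxed molecules of the two sides at ωB97M-V/def2-TZVP//B3LYP-D3(BJ)/def2-SVP in the gas phase. The blind forecast of 4.0 kcal/mol for the reaction energy in electronic energy between the separate, relaxed molecules of the two sides at ωB97M-V/def2-TZVP//B3LYP-D3(BJ)/def2-SVP in the gas phase came out 12.6 kcal/mol too low.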